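Formaldehyde and the N-methyl imine of acetaldehyde combine to an N-methyl imidate bearing a methoxy group: `[O:9]=[CH2:7].C/N=[CH:4]/C>>C/N=[C:4](/C)[O:9][CH3:7]`. As drawn, the imine carbon exchanges its hydrogen for the carbonyl oxygen, and that hydrogen ends on the former carbonyl carbon: C7-H4 forms, C4-O9 forms and C4-H4 breaks, the reacting atoms closing a ring of four atoms at the transition state. In the calculation, the reactant end of the path is one complex in which the two partners lie side by side.

The IAO charges on the named atoms, at B3LYP-D3(BJ)/def2-SVP, in e, each at the reactant end of the path, at the transition state and at the product end: H4 0.09, 0.01, 0.12; C4 0.06, 0.31, 0.34; O9 -0.38, -0.61, -0.39; C7 0.16, -0.01, -0.17. O9 is the carbonyl oxygen of formaldehyde, bonded to C7 alone in the reactant and bridging C4 and C7 as the ether oxygen of the product; O9 is more negative at the transition state than at either end of the path: by 0.23 e than at the reactant end, by 0.22 e than at the product end. C4 is the imine carbon, which keeps its double bond to nitrogen and its methyl group on both sides of the drawing; the largest shift toward positive charge among the named atoms on the way to the transition state is C4's: 0.25 e.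

Bond by bond, the Wiberg order (IAO basis, at B3LYP-D3(BJ)/def2-SVP) at the reactant end of the path, the transition state, the product end: C7-H4 0.00, 0.59, 0.95; C4-O9 0.00, 0.23, 0.97; C4-H4 0.92, 0.25, 0.00; C7-O9 1.94, 1.28, 0.96. The hydrogen H4 sits on the imine carbon in the reactant and in the methoxy group of the product, while the oxygen arrives at the site that H4 leaves; of the bonds that form or break, C4-H4, which breaks, has come furthest at the transition state, 73% of its change in bond order, and C4-O9, which forms, least, 23%. The synchronicity at the transition state is 0.72: it is counted only over the bonds that form or break (C7-H4, C4-O9 and C4-H4), not over those that only change their order, and 1 would mean that all of them have gone through the same share of their change in bond order. Added up over the changing bonds that end at one atom, the Wiberg orders at the reactant end of the path, at the transition state and at the product end come to: O9 (C4-O9 and C7-O9): 1.94, 1.51, 1.93, lowest at the transition state; C4 (C4-O9 and C4-H4): 0.92, 0.48, 0.97, lowest at the transition state. Where a labelled atom with two or more changing bonds is more negative at the transition state than at either end of the path, the sum of these bonds' orders is lowest at the transition state, by 0.10 or more against both ends, in 95 of every 100 such atoms in the steps computed for this set as this one was, neither lowest nor highest by that much in 5, and highest in 0; O9 belongs to the 95 with the lowest sum at the transition state. For the passage of H4 and O9 through the ring of four atoms the computed profile shows a 62.0 kcal/mol barrier in electronic energy above the separated molecules at ωB97M-V/def2-TZVP//B3LYP-D3(BJ)/def2-SVP in the gas phase.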